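`C[N+:6](=[CH2:8])[CH-:9]N.C[CH3:1]`

Before any number is accepted, it has to be clear which atoms are in play. The reacting atoms form a ring of five at the transition state: C1, H1, C9, N6 and C8. Three of them belong to `C[N+:6](=[CH2:8])[CH-:9]N`, where N6 carries the formal positive charge, C8 is the methylene end drawn with a double bond to N6, and C9 carries the formal negative charge and an amino group. The other two belong to ethane, `C[CH3:1]`, which supplies the carbon C1 and the hydrogen H1 attached to it. The product is the amine `C[N:6]([CH2:8][CH2:1]C)[CH2:9]N`.

What must happen can be read from these drawings. C1-H1 breaks. C9-H1 forms, and this places the hydrogen on the carbon that bore the negative charge. C8-C1 forms, which ties the ethyl carbon to the methylene end. C8-N6 drops to a single bond.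

Three questions stay open. Where on the path does the transition state lie? Do the hydrogen transfer and the new carbon-carbon bond change in one stage or in several? How high is the climb?

Two conventions are needed, or the numbers mean nothing. For the bonds, bond orders are Wiberg bond orders in the IAO basis. For the energies, the level is B3LYP-D3(BJ)/def2-SVP in the gas phase and the energies are given in electronic energy, unless something else is named; a barrier is counted from the complex of the two partners.

The place to look at near the reactant end is the hydrogen H1 between its two carbons, and the distance from C8 to C1 beside it. In the calculation, 24% into the stretch of the path in which the bonds change, the electronic energy at B3LYP-D3(BJ)/def2-SVP in the gas phase stands at 31.9 kcal/mol above the complex of the two partners; C9-H1 is 1.51 Å long (bond order 0.30), C8-C1 is 2.69 Å long (0.18), C1-H1 is 1.29 Å long (0.66).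

Now the saddle point has to be located. Along the computed path, the transition state lies at 32% of the stretch of the path in which the bonds change. Measured on the bonds themselves, judged by how far the bond changes have come, the transition state is central.

How do the three bonds stand relative to one another at that point? For the two new bonds, C9-H1 is further along than C8-C1 at the transition state. For the bond of ethane that is given up, at the transition state, C8-C1 is less advanced than C1-H1. A sceptic asks next for the position of each bond's midpoint on the path. For the hydrogen, C1-H1 reaches half of its change at 29% of the stretch of the path in which the bonds change, and C9-H1 reaches half of its change at 29% of that stretch. For the carbon-carbon bond, C8-C1 reaches half of its change at 39% of that stretch. Does this amount to separate stages? The computed answer is that along the path the bonds change in one stage.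

The height of the climb is the next thing to be known. The saddle point has a barrier of 37.0 kcal/mol in electronic energy above the complex of the two partners at B3LYP-D3(BJ)/def2-SVP in the gas phase. A second level on the same geometry gives a barrier of 39.7 kcal/mol in electronic energy above the complex of the two partners at ωB97M-V/def2-TZVP//B3LYP-D3(BJ)/def2-SVP in the gas phase.

What remains to be inspected is the product end of the stretch, and there the thing to watch is the separation of C8 and C1, with the former H1 now on C9. According to the optimised path, 99% into the stretch of the path in which the bonds change, the electronic energy at B3LYP-D3(BJ)/def2-SVP in the gas phase stands at 5.4 kcal/mol below the complex of the two partners; C9-H1 is 1.10 Å long (bond order 0.92), C8-C1 is 2.05 Å long (0.85), C1-H1 is 2.32 Å long (0.01).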